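The forecaster could see the drawn structures of this step, the bonds that change, the level and the medium, and it could see no number from the calculation. The step as drawn is `[H]/N=[C:8](/C)[CH2:9][C:1]#[CH:4]>>[H]/N=[C:8](\C)[CH:4]=[C:1]=[CH2:9]`. On the left, C8 carries the imine nitrogen and a methyl group and is bonded to the methylene carbon C9. C9 is joined to C1, and C1 is triple-bonded to the terminal carbon C4, which bears one hydrogen. On the right, C8 stands on C4, and C9 has become the methylene end of an allene. One bond breaks and one forms: C8-C9 breaks and C8-C4 forms. C9-C1 rises to a double bond, and the triple bond C4-C1 becomes a double bond. C8 thus moves from one end of the three-carbon unit to the other.

From these structures the forecaster reasoned that a shift of a carbon group across three carbons would be intrinsically difficult. It reasoned that the migrating carbon could not easily keep good overlap with both termini at once. The bonding at C8 was expected to be weak and diffuse in a tight arrangement. The imine nitrogen and the methyl group on C8 were expected to temper the barrier somewhat, but the forecaster thought that the shift would still be far from facile. The forecaster judged the bond reorganisation to be symmetric-looking and near thermoneutral, and it concluded that the transition state would be central. It expected both changing bonds to be well stretched and comparable in length, with the forming bond slightly shorter because the alkyne terminus should be a good acceptor.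

The height of the barrier is the first question. Energies are given in electronic energy at ωB97M-V/def2-TZVP//B3LYP-D3(BJ)/def2-SVP in the gas phase, unless something else is named, and a barrier is counted from the minimum at the reactant end of the path. The shift of C8 carries a barrier in electronic energy above the minimum at the reactant end of the path at ωB97M-V/def2-TZVP//B3LYP-D3(BJ)/def2-SVP in the gas phase that comes to 83.9 kcal/mol. The blind forecast of 48.0 kcal/mol for the barrier in electronic energy above the minimum at the reactant end of the path at ωB97M-V/def2-TZVP//B3LYP-D3(BJ)/def2-SVP in the gas phase came out 35.9 kcal/mol too low. For the step as a whole, the calculation gives a -6.2 kcal/mol reaction energy in electronic energy between the minima at the two ends of the path at ωB97M-V/def2-TZVP//B3LYP-D3(BJ)/def2-SVP in the gas phase. At this level, the step is more downhill than the near-thermoneutral one that the forecaster expected.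

The distances come next. The reacting atoms C8, C9, C1 and C4 form a ring of four atoms at the transition state. The breaking bond enters the path with a C8-C9 distance of 1.53 Å at the reactant end of the path, and the optimised geometry then has a C8-C9 distance of 2.33 Å at the transition state. The forecast of 2.10 Å for C8-C9 came out 0.23 Å too short. The forming bond has as its reference a C8-C4 distance of 1.48 Å at the product end of the path, and the calculation sets against it a C8-C4 distance of 2.20 Å at the transition state. The forecast of 2.05 Å for C8-C4 came out 0.15 Å too short, which counts as a hit.

There remains the position of the saddle point along the path. The motion across it appears as a single imaginary frequency of 673i cm-1. In that motion, C8-C4 makes up 52% of the stretching of the two forming and breaking bonds in the imaginary mode, and C8-C9 makes up 48% of the stretching of the two forming and breaking bonds in the imaginary mode. The bond orders are of Wiberg's kind, in the IAO basis and the charges are IAO charges, at B3LYP-D3(BJ)/def2-SVP. The migrating carbon has a charge of 0.20 e on C8 at the reactant end of the path, then a charge of 0.30 e on C8 at the transition state. The carbon it leaves has a charge of -0.29 e on C9 at the reactant end of the path, then a charge of -0.42 e on C9 at the transition state. The carbon that receives it has a charge of -0.23 e on C4 at the reactant end of the path, then a charge of -0.31 e on C4 at the transition state. Around C8 the computed structure has C8-C4 with a bond order of 0.33 and C8-C9 with a bond order of 0.32. Within the three-carbon unit stand C9-C1 with a bond order of 1.42 and C4-C1 with a bond order of 2.31. C8-C4 stands at 30% of its change in bond order, and C8-C9 stands at 69% of its change in bond order. At the transition state, C8-C4 is less advanced than C8-C9. The two forming and breaking bonds have made 50% of their change in bond order on average at the transition state. The blind forecast that the transition state would be central holds: the saddle point is central.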